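Forecast first, then the numbers. The forecaster thought of a dipolar cycloaddition as soon as it saw the two structures. The forecaster pictured both new bonds being made in one cyclic transition state. It reasoned that the main orbital interaction would run from the filled frontier orbital of the dipole to the empty one of the enal. It reasoned that the empty orbital should weigh heaviest on the carbon beta to the aldehyde group. The forecaster expected the carbon-carbon bond to be the electronically more advanced of the two. It thought that the two methyl groups on that carbon would stretch this bond somewhat, so the two forming lengths should come close to each other. The carbon-oxygen bond was expected to be slightly the longer one, since the forecaster mistakenly judged oxygen the weaker nucleophilic end, though in a nitrile oxide the oxygen is the more nucleophilic end. For the barrier, the forecaster argued that an unorganized complex would have to be tightened into an ordered cyclic arrangement at a fully substituted carbon, and it expected this to cost free energy. The forecaster assumed that the methyl groups would push the transition state later than for a simpler alkene, and it guessed a position midway between the two ends of the path.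

Now what is drawn. The whole step is `C[C:7]#[N+:9][O-:6].C[C:2](C)=[CH:5]C=O>>C[C:7]1=[N:9][O:6][C@@H:5](C=O)[C:2]1(C)C`. To fix the names, partner A is `C[C:7]#[N+:9][O-:6]`, which bears O6, C7 and N9, and partner B is `C[C:2](C)=[CH:5]C=O`, which bears C2 and C5. C7-C2 forms and O6-C5 forms, and the product `C[C:7]1=[N:9][O:6][C@@H:5](C=O)[C:2]1(C)C` holds a ring of five atoms. C2 carries the two methyl groups and C5 carries the aldehyde group. C2-C5 drops to a single bond in the drawn product, and C7-N9 drops from a triple to a double bond.

Geometry of the saddle point comes next. The optimised structure has a C7-C2 distance of 2.12 Å at the transition state. On this carbon-carbon contact, the forecast of 2.25 Å for C7-C2 was 0.13 Å too long, which counts as a hit. The other contact shows an O6-C5 distance of 2.34 Å. The forecast of 2.38 Å for O6-C5 was 0.04 Å too long, which counts as a hit. For scale, the finished ring has a C7-C2 distance of 1.53 Å at the product end of the path and an O6-C5 distance of 1.43 Å.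

Then the energy. A note to self on conventions: energies are given in free energy (harmonic, 1 M) at ωB97X-D/def2-TZVP//B3LYP-D3(BJ)/def2-SVP in the gas phase, unless something else is named, and a barrier is counted from the complex of the two partners. A look at the parts of the electronic barrier helps me here: the 20.5 kcal/mol of electronic energy to distort partner A, the 8.6 kcal/mol of electronic energy to distort partner B and the electronic interaction energy of -18.0 kcal/mol between them add up to the barrier of 11.1 kcal/mol in electronic energy above the separated molecules at B3LYP-D3(BJ)/def2-SVP in the gas phase. The quantity that was asked for is the free energy, and the calculation gives a barrier in free energy (harmonic, 1 M) above the complex of the two partners at ωB97X-D/def2-TZVP//B3LYP-D3(BJ)/def2-SVP in the gas phase that comes to 27.9 kcal/mol. Set against that number, the blind forecast of 25.0 kcal/mol for the barrier in free energy (harmonic, 1 M) above the complex of the two partners at ωB97X-D/def2-TZVP//B3LYP-D3(BJ)/def2-SVP in the gas phase was 2.9 kcal/mol too low. The step as a whole ends with a reaction energy in free energy (harmonic, 1 M) between the minima at the two ends of the path at ωB97X-D/def2-TZVP//B3LYP-D3(BJ)/def2-SVP in the gas phase that comes to -25.4 kcal/mol.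

What remains is how far along the path the saddle point sits. Another convention to keep in mind: the bond orders are of Wiberg's kind, in the IAO basis and the charges are IAO charges, at B3LYP-D3(BJ)/def2-SVP. In the calculation, C7-C2 has covered 37% of the way to its product bond order at the transition state, and O6-C5 has covered 22% of the way to its product bond order. Over both bonds, the two forming bonds have made 30% of their change in bond order on average. As to where that places the saddle point, the blind forecast that the transition state would be central does not hold: this is an early transition state.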